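The bonds that have to be made and broken carry their atom labels in the drawn reaction: `C[C:4](=O)[N:8](C)[CH:3](C)CO>>C/[N:8]=[C:3](\C)CO.C[CH:4]=O`. In this step, as in every member of its class, a carbon-hydrogen bond forms, a carbon-hydrogen bond breaks, a carbon-nitrogen bond breaks and a carbon-nitrogen single bond becomes a double bond; the members are steps that start from one molecule, all from two public data sets and recomputed here. The class takes in which changing bonds share an atom and leaves out all else in a structure; in size the members go up to 10 non-hydrogen atoms.

C4-H3 is the new bond to hydrogen, while C3-H3 and N8-C4 break. The starting molecule is a tertiary amide, `C[C:4](=O)[N:8](C)[CH:3](C)CO`. Its nitrogen, N8, carries three carbon groups: the acetyl group through C4, a methyl group, and the side chain through C3. C4 is the amide carbon, with its oxygen and a methyl group beside N8. C3 bears H3, a methyl group and a hydroxymethyl group beside N8. C3 and C4 are each bonded to N8 and have no bond to each other. At the saddle point, the reacting atoms C3, H3, C4 and N8 form a ring of four atoms. Two molecules come out of the step. One is the imine `C/[N:8]=[C:3](\C)CO`, in which C3-N8 is a new double bond and C3 now bears no hydrogen. The other is acetaldehyde, `C[CH:4]=O`, in which C4 now bears the former H3 and has lost its nitrogen.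

In this class one molecule passes through the saddle point; level, geometries and harmonic frequencies: B3LYP-D3(BJ)/def2-SVP, gas phase; both barriers count from the minimum at the reactant end of the path. Vibrations keep half a quantum each even at absolute zero: the zero-point energy; its change on the way to the saddle point goes into the barrier. In electronic energy the barrier is 77.8 kcal/mol, with zero-point energy 73.8 kcal/mol: this step's correction comes to -4.0 kcal/mol. In the 83 steps counted for this class the median correction is -4.1 kcal/mol, four in five from -5.1 kcal/mol to -3.6 kcal/mol; this step's correction lies inside that range. On a further step of the class take 4.1 kcal/mol off the electronic barrier and keep a margin of 1.0 kcal/mol: that held in at least four of five counted steps. On this step the rule predicts 73.7 kcal/mol, the calculation finds 73.8 kcal/mol, 0.1 kcal/mol away, inside the margin.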